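`FC(F)(F)[C:1]#[N+:9][O-:5].C[C:3](c1ncco1)=[O:8]`

The ring of five atoms in which the bonds change is C1, N9, O5, C3 and O8, three from one molecule and two from the other, and the reaction as drawn is `FC(F)(F)[C:1]#[N+:9][O-:5].C[C:3](c1ncco1)=[O:8]>>C[C@:3]1(c2ncco2)[O:5][N:9]=[C:1](C(F)(F)F)[O:8]1`. As drawn, from left to right, this step is a 1,3-dipolar cycloaddition of a nitrile oxide to a carbonyl group. On the left stand two separate molecules. The nitrile oxide `FC(F)(F)[C:1]#[N+:9][O-:5]` is a short chain of C1, N9 and O5, with a formal plus charge on N9 and a formal minus charge on O5, and C1 bears the trifluoromethyl group. The ketone `C[C:3](c1ncco1)=[O:8]` brings the carbonyl group C3 and O8. Its carbon C3 bears a methyl group and an oxazole ring, attached through the ring carbon that lies between the ring oxygen and the ring nitrogen. On the right stands one molecule, `C[C@:3]1(c2ncco2)[O:5][N:9]=[C:1](C(F)(F)F)[O:8]1`. Each reacting oxygen bonds to the carbon of the other molecule: the new bond O5-C3 joins the oxide oxygen to the carbonyl carbon, and the new bond C1-O8 joins the carbonyl oxygen to the carbon of the nitrile oxide. No drawn bond breaks outright. C1-N9 is drawn triple on the left and double on the right. O8-C3 drops to a single bond. The product is drawn with no formal charges on N9 and O5. C3 is now a stereocentre, drawn as one configuration, with four different groups on it. A reaction energy here is the product side's energy less the reactant side's, taken between the separate, relaxed molecules of the two sides; everything here is at B3LYP-D3(BJ)/def2-SVP in the gas phase, the geometries and harmonic frequencies too; throughout this class two molecules become one; for the free energies every species is an ideal gas at 1 atm and 298.15 K; the entropy term is minus the temperature times the change of entropy, product side less reactant side, a plus sign for entropy lost. A correction of +17.6 kcal/mol leads from this step's reaction energy of -30.5 kcal/mol in electronic energy to -12.9 kcal/mol in free energy. The entropy term, taken alone, is +15.7 kcal/mol: joining two molecules into one turns translation and rotation into vibration; the remaining +1.9 kcal/mol of the correction comes from zero-point energy and thermal enthalpy. For the 30,148 computed steps of whatever class in which two molecules become one, the largest with 28 non-hydrogen atoms, the median correction is +18.1 kcal/mol, four in five from +16.0 kcal/mol to +19.8 kcal/mol; without a class to go by, the rule by the count of molecules gives the estimate: the electronic reaction energy plus 18.1 kcal/mol, with a margin of 2.1 kcal/mol. That count is mostly of cycloadditions, though, and a whole class of any kind can lie outside its margin, often at about 15 kcal/mol. For the 75 steps counted in this class alone the correction has a median of +17.4 kcal/mol and spans +16.2 kcal/mol to +18.4 kcal/mol in four cases of five; the step told here stands inside that range. The class's rule gives a further step's reaction energy in free energy as its electronic reaction energy plus 17.4 kcal/mol, and its margin is 1.2 kcal/mol, that range's farthest reach from its median, which covers at least four in five of the counted steps; the two margins come from how far the corrections scatter; the error of the level itself is in neither. Here the rule by the count of molecules yields -12.4 kcal/mol and the calculation -12.9 kcal/mol: a gap of 0.5 kcal/mol, inside that rule's margin of 2.1 kcal/mol. By the class's median, -30.5 kcal/mol plus 17.4 kcal/mol, the estimate for this step is -13.1 kcal/mol: a gap of 0.2 kcal/mol to the computed -12.9 kcal/mol, inside the class's margin of 1.2 kcal/mol; the nearer estimate is the class's. B3LYP-D3(BJ)/def2-SVP puts this step's electronic reaction energy too high: on the same geometries ωB97M-V/def2-TZVP gives -39.5 kcal/mol.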